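Notes to self on the aziridine ring expansion, `N#C[C@@H:6]1[NH:9][C@@H:7]1[C:5]#[CH:3]>>N#C[C@H:6]1[CH:3]=[C:5]=[CH:7][NH:9]1`.

Start with what is drawn. The reactant `[CH:3]#[C:5][C@H:7]1[NH:9][C@H:6]1C#N` is a three-membered ring made of C6, C7 and N9. C6 carries a cyano group and a hydrogen. C7 carries the ethynyl arm, with C5 attached to the ring and C3 as the terminal carbon bearing a hydrogen. N9 has one hydrogen and is bonded to both ring carbons. In the product `N#C[C@H:6]1[CH:3]=[C:5]=[CH:7][NH:9]1` the ring has five members: C6, C3, C5, C7 and N9, with the cyano group still on C6 and a cumulated pair of double bonds running through C5.

Bookkeeping of the bonds: C3-C6 forms and C7-C6 breaks. The triple bond C3-C5 drops to a double bond, and the single bond C5-C7 rises to a double bond. The reacting atoms C6, C7, C5 and C3 make up a ring of four atoms at the transition state.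

What would one expect with no numbers in hand? The forecaster reasoned that the cyano group on C6 would stabilise whatever character builds up there once the ring bond loosens. It reasoned that the lone pair on N9 would push from the C7 side. The forecaster concluded that C7-C6 should therefore give way before C3-C6 starts to close, and it thought that the rigid linear alkyne could reach C6 only once the ring had opened. The forecaster pictured an open, ylide-like region in between, so that the path would run in two stages. The forecaster argued that the bent cyclic allene should make the closing part poorly paid for, and it expected a central transition state on those grounds. For the height, the forecaster thought that an easy opening would weigh against an awkward product and would leave an intermediate barrier.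

Now along the path. Conventions, stated one time only: unless something else is named, an energy here is an electronic energy at B3LYP-D3(BJ)/def2-SVP in the gas phase, and a barrier is counted from the minimum at the reactant end of the path; bond orders are Wiberg bond orders in the IAO basis.

The place to look at the start is the ring bond and the gap between C6 and the alkyne terminus: at 1% of the stretch of the path in which the bonds change the electronic energy at B3LYP-D3(BJ)/def2-SVP in the gas phase is 61.2 kcal/mol above the minimum at the reactant end of the path, with C3-C6 at 2.54 Å (bond order 0.03), C7-C6 at 1.59 Å (0.80).

How high is the top? The calculation gives a barrier of 75.9 kcal/mol in electronic energy above the minimum at the reactant end of the path at B3LYP-D3(BJ)/def2-SVP in the gas phase. A single-point check on the same geometry yields a barrier of 77.5 kcal/mol in electronic energy above the minimum at the reactant end of the path at ωB97M-V/def2-TZVP//B3LYP-D3(BJ)/def2-SVP in the gas phase. On the height, the blind forecast of 36.0 kcal/mol for the barrier in electronic energy above the minimum at the reactant end of the path at B3LYP-D3(BJ)/def2-SVP in the gas phase lies 39.9 kcal/mol under the calculated value.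

Where on the path does that top sit? The transition state comes at 56% of the stretch of the path in which the bonds change. The blind forecast that the transition state would be central holds: judged by how far the bond changes have come, the transition state is central.

Next question: which of the two carbon-carbon bonds is further on at that spot? C7-C6 is further along than C3-C6 at the transition state. As for the sequence, the blind forecast that C7-C6 would change before C3-C6 along the path holds: along the path C7-C6 changes before C3-C6.

Beyond the top, watch the same two distances again, now on the product side: at 76% of the stretch of the path in which the bonds change the electronic energy at B3LYP-D3(BJ)/def2-SVP in the gas phase is 70.6 kcal/mol above the minimum at the reactant end of the path, with C3-C6 at 1.90 Å (bond order 0.63), C7-C6 at 2.02 Å (0.12).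

Last thing to settle is the profile of the path, where the blind forecast that the path would run in two stages does not hold: the path has a single stage.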